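`CC[C:6]1=[CH:7][C@H:8]2O[C@@H:5]1[CH:2]=[CH:9]2`

An ethyl group on C6 is the one substituent other than hydrogen in the reaction `CC[C:6]1=[CH:7][C@H:8]2O[C@@H:5]1[CH:2]=[CH:9]2>>CC[c:6]1[cH:7][cH:8]o[cH:5]1.[CH:9]#[CH:2]`. As drawn, from left to right, this step is a retro-Diels-Alder loss of an alkyne from a 7-oxanorbornadiene to a furan.

The reactant `CC[C:6]1=[CH:7][C@@H:8]2[CH:9]=[CH:2][C@H:5]1O2` is a bicycle with two bridgehead carbons, C5 and C8, each bearing one hydrogen and each bonded to the bridging oxygen. Two further links join these bridgeheads, and both are two-carbon alkene units. In one, C6 carries the ethyl group and is bonded to C5, while C7 carries a hydrogen and is bonded to C8. In the other, C2 is bonded to C5 and C9 to C8, and each of these two carbons carries one hydrogen. The ethyl group therefore stands directly next to the bridgehead C5. The carbons C5, C6, C7, C8, C9 and C2 make up a six-membered ring, and the oxygen spans it to define two five-membered rings, one through C6 and C7 and one through C2 and C9.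

Read from left to right, two bonds break, C8-C9 and C5-C2, and these are the two links that tie the unsubstituted unit to the bridgeheads. That unit is set free as acetylene, `[CH:9]#[CH:2]`, with C2-C9 now a triple bond and one hydrogen still on each carbon. In the other five-membered ring, C7-C6 drops to a single bond, and C8-C7 and C6-C5 each rise to a double bond. The new furan ring of `CC[c:6]1[cH:7][cH:8]o[cH:5]1` carries the ethyl group on C6, and C5 and C8 each now bear the oxygen, one hydrogen and one double bond.

Counted from the reactant at its lowest located minimum; in this class one molecule passes through the saddle point; all at B3LYP-D3(BJ)/def2-SVP in the gas phase, the geometries and harmonic frequencies too. Vibrations keep half a quantum each even at absolute zero: the zero-point energy; its change on the way to the saddle point goes into the barrier. The barrier goes from 37.4 kcal/mol in electronic energy to 34.3 kcal/mol with zero-point energy: by -3.1 kcal/mol. Over 196 counted reactions of the class: a median of -2.9 kcal/mol, -3.4 kcal/mol to -2.3 kcal/mol for four in five. Among these reactions a correction of -2.9 kcal/mol brought the electronic barrier to the one with zero-point energy, within a margin of 0.6 kcal/mol, in at least four cases in five. Here: 34.5 kcal/mol with the median correction, 34.3 kcal/mol by the calculation: 0.2 kcal/mol apart, inside the margin.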